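Read from left to right, `C[C@H:7]1[O:6][C:3](=O)[CH2:9][CH:1]=[C:2]1c1ccc(Br)cc1>>C/[CH:7]=[C:2](\c1ccc(Br)cc1)[CH:1]=[CH2:9].O=[C:3]=[O:6]` carries its substituents on two neighbouring ring carbons: a methyl group on C7 and a para-bromophenyl group on C2. As drawn, from left to right, this step is a retro-hetero-Diels-Alder loss of carbon dioxide from a 3,6-dihydro-2-pyranone to a diene. The left side is one molecule, a cyclic ester built on a six-membered ring. Its ester group links the carbonyl carbon C3 to the ring oxygen O6, and O6 is attached to C7, the one stereocentre of the molecule. On its other side C3 is attached to the methylene carbon C9, which stands next to the alkene carbon C1. The right side holds two molecules: carbon dioxide, made up of C3, O6 and the carbonyl oxygen, and an open-chain diene whose four chain carbons are C9, C1, C2 and C7. Two bonds break, C9-C3 and C7-O6, and the ring is open. No pair of atoms that is unbonded on the left is bonded on the right. C9-C1 rises to a double bond, and C2-C7 rises to a double bond, while C1-C2 drops to a single bond. O6-C3 rises to a double bond in the carbon dioxide. C9 ends as a terminal methylene carbon. C7 is no longer a stereocentre, and in the diene as drawn its methyl group stands cis to the para-bromophenyl group across the new alkene. Both reaction energies are taken between the separate, relaxed molecules of the two sides, the reactant side's energy being taken off the product side's; in this class one molecule becomes two; the geometries, the harmonic frequencies and the energies all come from one level, B3LYP-D3(BJ)/def2-SVP in the gas phase. This step's reaction energy is 4.2 kcal/mol in electronic energy and 0.4 kcal/mol with zero-point energy: a correction of -3.8 kcal/mol. Zero-point energy is what vibrations hold even at absolute zero; two molecules made from one have fewer vibrations together than the one had. Class aside, over 8,144 computed steps in which one molecule becomes two, none larger than 24 non-hydrogen atoms, the corrections have their median at -3.8 kcal/mol; -5.0 kcal/mol to -2.4 kcal/mol holds four in five; without a class to go by, the estimate is the electronic reaction energy less 3.8 kcal/mol, give or take 1.4 kcal/mol. In this class by itself 492 steps are counted: a median correction of -3.6 kcal/mol, with four in five from -3.9 kcal/mol to -3.3 kcal/mol; this step's own correction lies inside that range. On a further step of the class the estimate of the reaction energy with zero-point energy is its electronic reaction energy less 3.6 kcal/mol, give or take 0.3 kcal/mol, that range's farthest reach from its median; the margins told here describe the correction's spread, not the reaction energy's accuracy. On this step the rule by the count of molecules gives 0.4 kcal/mol, which is the computed value to the tenth. By the class's rule the estimate is 4.2 kcal/mol less 3.6 kcal/mol, or 0.6 kcal/mol: a gap of 0.2 kcal/mol to the computed 0.4 kcal/mol, inside that rule's margin of 0.3 kcal/mol; the nearer estimate is the coarser one.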